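Only the structures were open to the forecaster, along with the bonds that change, the level, the medium and the question asked; every number of the calculation stayed hidden from it. The step as drawn is `C[S:4][O:9][C@@H:5](C(=O)C(F)(F)F)[C:3]#[CH:6]>>C[S@@:4]([CH:6]=[C:3]=[CH:5]C(=O)C(F)(F)F)=[O:9]`. As drawn, from left to right, this step is a [2,3]-sigmatropic rearrangement of a propargylic sulfenate to an allenyl sulfoxide.

The drawing can be read atom by atom. In the reactant, S4 carries a methyl group and is joined to O9, and O9 is joined to C5. C5 bears one hydrogen, a trifluoroacetyl group and the alkyne carbon C3, and C3 is triply bonded to the terminal carbon C6, which carries one hydrogen. The bond C6-S4 forms and the bond C5-O9 breaks. In the drawing, O9-S4 rises to a double bond and C3-C5 rises to a double bond, while the triple bond C6-C3 becomes a double bond. S4 stays joined to O9 throughout. The product therefore has a sulfur-oxygen double bond on S4 and a chain of two cumulated double bonds running from C6 through C3 to C5, where the trifluoroacetyl group remains. The stereocentre of the reactant is C5, and that of the product is S4. The reacting atoms S4, O9, C5, C3 and C6 form a ring of five atoms at the transition state, and the methyl and trifluoroacetyl groups stand outside that ring.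

The forecaster reasoned that the oxygen-carbon bond was weak and that the new sulfur-oxygen double bond was strong. It reasoned, mistakenly, that one alkyne pi bond would be traded for two new carbon-carbon pi bonds; the only new carbon-carbon pi bond is that of C3-C5. The forecaster thought that this exchange, as it had counted it, should make the step easy. It pictured partial negative character on oxygen and partial positive character on the propargyl fragment at the transition state. The forecaster reasoned that the ketone next to C5 should disfavor the bond breaking and should push the barrier a little above that of a plain alkyl-substituted sulfenate. It expected conjugation of the product allene with the carbonyl to pull some of that cost back. The forecaster concluded from these points with a single figure for the barrier. For the geometry, it expected C5-O9 to be stretched beyond its normal length and yet to be unsevered. It expected C6-S4 to stay long with the larger sulfur as one partner. The forecaster judged breaking and forming to be roughly equally advanced and concluded that the transition state would be central.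

The energies come next. Unless something else is named, an energy here is an electronic energy at B3LYP-D3(BJ)/def2-SVP in the gas phase and a barrier is counted from the minimum at the reactant end of the path. The climb from the sulfenate comes out as a 13.8 kcal/mol barrier in electronic energy above the minimum at the reactant end of the path at B3LYP-D3(BJ)/def2-SVP in the gas phase. The blind forecast of 20.0 kcal/mol for the barrier in electronic energy above the minimum at the reactant end of the path at B3LYP-D3(BJ)/def2-SVP in the gas phase lies 6.2 kcal/mol over the calculated value. The same profile ends with a -3.9 kcal/mol reaction energy in electronic energy between the minima at the two ends of the path at B3LYP-D3(BJ)/def2-SVP in the gas phase.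

The geometry of the breaking bond is the next question. The optimised path has C5-O9 at 1.43 Å at the reactant end of the path and C5-O9 at 1.91 Å at the transition state. The forecast of 2.00 Å for C5-O9 is 0.09 Å longer than the calculated value and counts as a hit. On the forming side, sulfur and the terminal carbon meet at the saddle point with C6-S4 at 2.66 Å. The forecast of 2.45 Å for C6-S4 is 0.21 Å shorter than the calculated value. Then comes C6-S4 at 1.85 Å at the product end of the path.

What remains is the electronic state of the five reacting atoms. The bond orders are of Wiberg's kind, in the IAO basis and the charges are IAO charges. The sulfur atom carries 0.36 e on S4 at the reactant end of the path and 0.63 e on S4 at the transition state. The terminal carbon carries -0.17 e on C6 at the reactant end of the path and -0.19 e on C6 at the transition state. The two bonds that form and break appear with a C6-S4 bond order of 0.21 and a C5-O9 bond order of 0.46. The other three ring bonds come with a C3-C5 bond order of 1.30, an O9-S4 bond order of 1.14 and a C6-C3 bond order of 2.56.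

How do these changes unfold along the path? Along the path the bonds change in one stage. Along the path C5-O9 changes before C6-S4. C6-S4 has covered 26% of the way to its product bond order at the transition state, and C5-O9 has covered 51% of the way to its product bond order. At the transition state, C5-O9 is further along than C6-S4. Breaking and forming are thus less evenly advanced than the forecaster had judged. On average the two forming and breaking bonds stand at 38% of their change in bond order at the transition state. The blind forecast that the transition state would be central does not hold: the transition state is early. Oxidised sulfur needs a larger basis than def2-SVP. With the geometries unchanged, a better level, ωB97M-V/def2-TZVP, gives this step a reaction energy of -12.6 kcal/mol. ωB97M-V/def2-TZVP also gives this step a barrier of 18.2 kcal/mol, though it may overshoot there.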